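Here is the step as drawn: `O=C1CC[N+:3](=[CH2:1])[N-:8]1.COB(OC)[CH:5]=[CH2:7]>>COB(OC)[C@H:5]1[CH2:1][N:3]2CCC(=O)[N:8]2[CH2:7]1`. As drawn, from left to right, this step is a 1,3-dipolar cycloaddition of an azomethine imine to an alkene. In the azomethine imine, N8 bears the negative formal charge and sits next to the ring carbonyl group. N3 bears the positive formal charge and carries C1, a methylene end joined to it by a double bond. N3 and N8 are bonded to each other, and both belong to a five-membered ring that also holds the carbonyl carbon and two methylene carbons. On the alkene, C5 carries one hydrogen and the dimethoxyboryl group, and C7 is a methylene end. Two bonds form: C1-C5 and N8-C7. C1-N3 drops to a single bond, and C5-C7 drops to a single bond. The formal charges on N3 and N8 are gone in the product. There, C5 is a stereocentre bearing boron, and a new five-membered ring of C1, C5, C7, N8 and N3 is fused to the old one through both nitrogens.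

Every barrier here is an electronic energy at B3LYP-D3(BJ)/def2-SVP; no structure was relaxed in a solvent model: each such model acts on the gas-phase geometries as they are; as its zero a barrier has the separated molecules. This step's barrier is 7.2 kcal/mol in a conductor-like polarizable continuum model of acetonitrile and 5.8 kcal/mol in the SMD (solvation model based on density) continuum model of acetonitrile; that makes a shift of -1.4 kcal/mol. Looking at all 247 counted steps of this class, this change of model moves the barrier by -0.7 kcal/mol in the median; -1.2 kcal/mol to -0.4 kcal/mol covers eight of ten steps; this step, itself counted, lies below that span. Where a further step of this class comes in, the class's rule gives that step's barrier in the SMD model of acetonitrile as the one in the conductor-like model of acetonitrile less 0.7 kcal/mol; the margin on that is 0.5 kcal/mol (so far does the span reach from its median); what the margin covers is the shift's spread among the counted steps, not a model's error; the margin of this class is larger than half of its median shift (0.5 kcal/mol against 0.7 kcal/mol): in eight of ten counted steps the barrier shifts the same way, by -1.2 kcal/mol at one end and -0.4 kcal/mol at the other. For the step at hand, 7.2 kcal/mol less 0.7 kcal/mol gives 6.5 kcal/mol; in the SMD model of acetonitrile the calculation finds 5.8 kcal/mol; the gap, 0.7 kcal/mol, lies outside the margin; with nothing taken off the gap would be 1.4 kcal/mol. This step's numbers are for its exo transition state.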